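`CC/[CH:8]=[N+:6](/C)[O-:1].C[CH:4]=[CH2:9]>>CC[C@@H:8]1[N:6](C)[O:1][C@H:4](C)[CH2:9]1`

`CC/[CH:8]=[N+:6](/C)[O-:1].O=[N+]([O-])[CH:4]=[CH2:9]>>CC[C@@H:8]1[N:6](C)[O:1][C@H:4]([N+](=O)[O-])[CH2:9]1`

One class holds both reactions shown: taken from left to right as drawn, either one is a 1,3-dipolar cycloaddition of a nitrone to an alkene.

The methyl member and the nitro member start from one and the same nitrone: a double bond joins C8 to N6, C8 bears an ethyl group, N6 carries a formal positive charge and O1 a formal negative charge. The second molecule on the left-hand side of each reaction is an alkene with a double bond between C4 and C9, and C9 is a methylene end. The right-hand side of each reaction holds a single molecule, built on a five-membered ring of C8, N6, O1, C4 and C9. In both reactions, C8-C9 forms and O1-C4 forms, and these are the two bonds that the left-hand side lacks. C8-N6 drops to a single bond, and C9-C4 drops to a single bond. The formal charges on N6 and O1 are gone from the right-hand side. The one group that is changed stands on C4: a methyl group in the methyl member, a nitro group in the nitro member. On the left-hand side it sits directly on the alkene carbon C4. On the right-hand side it sits directly on the ring carbon C4, which is bonded to O1 and C9.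

Only the level changes; the reaction energies stay electronic and in the gas phase; reaction energies are ranked with their signs, the more negative being the lower, and not ranked at 1.0 kcal/mol or less apart; either member's reaction energy is a difference between the separate, relaxed molecules of the two sides: right-hand side less left-hand side; reactants and products keep the structures optimised at B3LYP-D3(BJ)/def2-SVP, at whichever level their energy is computed.

For the reaction energy at B3LYP-D3(BJ)/def2-SVP the calculation returns -30.4 kcal/mol for the methyl member and -32.7 kcal/mol for the nitro member; the difference comes to 2.3 kcal/mol, and the lower value belongs to the nitro member.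

At B3LYP-D3(BJ)/def2-TZVP the reaction energy of the methyl member is -23.3 kcal/mol and that of the nitro member -24.8 kcal/mol; the difference comes to 1.5 kcal/mol, and the lower value belongs to the nitro member.

The nitro member's reaction energy less the methyl member's equals the energy of an exchange on paper, in which the nitro member's reaction runs forwards and the methyl member's backwards.

On going from B3LYP-D3(BJ)/def2-SVP to B3LYP-D3(BJ)/def2-TZVP the reaction energy of the methyl member shifts by +7.1 kcal/mol, the one of the nitro member by +7.9 kcal/mol; with its sign, the difference is -2.3 kcal/mol before and -1.5 kcal/mol after the change, 0.8 kcal/mol apart.

Within the class (542 counted pairs from 654 reactions), signs aside, the median is 7.4 kcal/mol for a reaction energy's shift and 0.6 kcal/mol for a difference's change, and 1.2 kcal/mol bounds the change in eight pairs out of ten; a lower member is named at B3LYP-D3(BJ)/def2-SVP in 389 pairs; at B3LYP-D3(BJ)/def2-TZVP that member stays lower in 358, gives way in none, and the call is too close in 31; this pair is one of the pairs counted for the class.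

In the case of one more pair from this class, the difference at B3LYP-D3(BJ)/def2-TZVP can be put equal to the one at B3LYP-D3(BJ)/def2-SVP, a rule that is off by 1.2 kcal/mol or less eight times out of ten; in 358 of the 389 ranked pairs the lower member stays the same; for a single reaction energy the median shift is 7.4 kcal/mol: at least twice a difference's 0.6 kcal/mol; the 1.2 kcal/mol reflects how the differences scatter, not how accurate either level is.

This pair's own difference changes by 0.8 kcal/mol between the two settings, within the rule's 1.2 kcal/mol; and the nitro member keeps the lower reaction energy from B3LYP-D3(BJ)/def2-SVP to B3LYP-D3(BJ)/def2-TZVP.

How often such an estimate holds was counted on some computed cases of the class; for further cases it may hold less often.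

The reaction energies are better taken from ωB97M-V/def2-TZVP, which on the same geometries gives -34.0 kcal/mol for the methyl member and -35.4 kcal/mol for the nitro member.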